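`CO[C:3]1=[CH:6][CH:9]=[CH:4]C1.FC(F)(F)[CH:1]=[O:5]>>CO[C@@:3]12C[C@@H:4]([CH:9]=[CH:6]1)[O:5][C@@H:1]2C(F)(F)F`

`CO[C:3]1=[CH:6][CH:9]=[CH:4]C1.C[CH:1]=[O:5]>>CO[C@@:3]12C[C@@H:4]([CH:9]=[CH:6]1)[O:5][C@@H:1]2C`

Read from left to right, both reactions drawn here are of one class: each is a hetero-Diels-Alder reaction of a diene with a heterodienophile.

The trifluoromethyl member and the methyl member use the same diene: a cyclopentadiene ring of five carbons with a methoxy group on C3. The ring's double bonds are C3-C6 and C9-C4, and its one methylene carbon, unlabelled, links C3 to C4. The partner in each case is an aldehyde, and its carbonyl, C1-O5, is what reacts with the diene. Two bonds form in both members: C3-C1 and C4-O5. No bond breaks outright. C3-C6 drops to a single bond, C9-C4 drops to a single bond and C1-O5 drops to a single bond, while C6-C9 rises to a double bond. The one thing changed is the group on C1: a trifluoromethyl group in the trifluoromethyl member, from trifluoroacetaldehyde, and a methyl group in the methyl member, from acetaldehyde. That group stands directly on a reacting atom: C1 is the carbon that takes the new bond to C3. Each product is a bridged bicycle. A new six-membered ring runs C3, C6, C9, C4, O5, C1, with its double bond at C6-C9, and the methylene carbon bridges C3 and C4. The methoxy group stays on C3, and the changed group stays on C1, next to the ring oxygen.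

Both kinds of energy rest on the geometries computed at B3LYP-D3(BJ)/def2-SVP, and the harmonic frequencies are computed there too; which barrier is the lower is said only for gaps over 1.0 kcal/mol; the barriers are told at B3LYP-D3(BJ)/def2-SVP, in the gas phase, all of them; the zero of both barriers is the separated molecules; a zero-point-corrected energy holds the electronic energy and the zero-point energy of the harmonic vibrations.

The trifluoromethyl member's barrier stands at 10.9 kcal/mol and the methyl member's at 21.8 kcal/mol in electronic energy, a gap of 10.9 kcal/mol with the trifluoromethyl member as the lower.

For the trifluoromethyl member the barrier in the zero-point-corrected energy is 12.8 kcal/mol, for the methyl member it is 24.1 kcal/mol; the trifluoromethyl member's is the lower by 11.3 kcal/mol.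

With the change of the kind of energy the trifluoromethyl member's barrier moves by +1.9 kcal/mol and the methyl member's by +2.3 kcal/mol; with its sign, as the methyl member's barrier less the trifluoromethyl member's, the gap reads +10.9 kcal/mol and then +11.3 kcal/mol: a move of 0.4 kcal/mol.

Among 509 counted pairs that 516 reactions of the class form, the sizes of the moves have these medians: 2.1 kcal/mol for a barrier, 0.2 kcal/mol for a gap; for eight of ten gaps the move is 0.4 kcal/mol or less; the order that is called in electronic energy, in 357 pairs, stands in the zero-point-corrected energy in 344, is turned round in none and is too close to call in 13; the count holds this pair too.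

For a further pair of this class, the estimate of the gap in the zero-point-corrected energy is the gap in electronic energy, to within 0.4 kcal/mol in eight cases of ten; the barriers themselves move at least twice as far: 2.1 kcal/mol in the median against 0.2 kcal/mol; the 0.4 kcal/mol comes from the spread of the gaps' moves and holds nothing of the error of the harmonic treatment.

This pair's gap moves by 0.4 kcal/mol, within the 0.4 kcal/mol that eight of ten keep; the order of the two holds, with the trifluoromethyl member the lower in electronic energy as in the zero-point-corrected energy.

How often such an estimate holds was counted on some computed cases of the class; for further cases it may hold less often.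

Each member's transition state is the exo one; the endo paths are not compared here.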